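Four bonds have to be made or broken in `O=[c:2]1[o:9][n:6][c:1](-[c:4]2ccccc2C2CCCC2)[o:7]1>>O=[C:2]=[O:9].c1cc[c:4]([N:6]=[C:1]=[O:7])c(C2CCCC2)c1`: C4-N6 forms, while C4-C1, N6-O9 and C2-O7 break. On the left stands one molecule, `O=c1onc(-c2ccccc2C2CCCC2)o1`. On the right stand two: carbon dioxide, `O=C=O`, and the aryl isocyanate `O=C=Nc1ccccc1C1CCCC1`. The step drawn here, read from left to right, is a loss of carbon dioxide from a dioxazolone to an isocyanate (the Lossen type).

The reactant is read most easily by walking round its five-membered ring. C1 is double-bonded to N6, N6 is joined to O9, O9 to C2, C2 to O7, and O7 back to C1. Each of the five ring atoms is a reacting atom, and what they bear differs. C2 carries a carbonyl oxygen outside the ring, in addition to its two ring oxygens, O9 and O7. C1 carries the aryl group, attached through C4. N6, O9 and O7 carry no substituent at all.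

C4 belongs to a benzene ring and is itself a reacting atom. One of the two ring carbons next to it bears a cyclopentyl group, and the other bears a hydrogen. The cyclopentyl group is a five-membered carbon ring with no label on any of its atoms, and none of its bonds is made or broken.

The changes can now be followed atom by atom. The aryl group gives up its bond to C1, and C4-N6 forms, so the aryl carbon ends on the neighbouring ring atom. N6 gives up O9 in the same step and stays attached to C1. The heterocycle is cut at two places, N6-O9 and C2-O7, and it falls into two fragments. One fragment holds C2, O9 and the carbonyl oxygen, and there O9-C2 rises to a double bond, which gives carbon dioxide. The other holds N6, C1 and O7, still attached to the aryl group, now through N6. In this fragment C1-O7 rises to a double bond, and the chain from C4 through N6 and C1 to O7 is the isocyanate, with the cyclopentyl group still on the carbon next to C4.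

Counted from the minimum at the reactant end of the path, the energies are electronic, at B3LYP-D3(BJ)/def2-SVP in the gas phase; how far a bond has come is measured by the share made of its change in Wiberg bond order from end to end of the path. 36.5 kcal/mol up to the saddle point, -49.6 kcal/mol from end to end of the path. The saddle point has C4-N6 at 2.14 Å (bond order 0.20), C4-C1 at 1.53 Å (bond order 0.84), N6-O9 at 1.96 Å (bond order 0.34) and C2-O7 at 2.01 Å (bond order 0.26). There the four forming and breaking bonds have come 45% of their way on the mean; in its class, 65 steps computed alike, the median is 45% and eight of ten lie between 44% and 46%: this step lies at that median. These steps split at their median reaction energy, -46.0 kcal/mol: the more downhill half has its saddle points at a median of 45%, the other half at 46%: within a point of each other: in this class the two halves do not part; this step is of the more downhill half. Three classes, computed alike and ordered by their median reaction energies, each with that median and, behind it, the median of how far the bonds have come at its saddle points: this step's own class, 65 steps: -46.0 kcal/mol, 45%; 68 steps of the kind a [2+2] cycloaddition of two ketenes to a cyclobutane-1,3-dione: -27.8 kcal/mol, 39%; 210 steps of the kind an electrocyclic ring opening of a cyclobutene: -9.5 kcal/mol, 45%. Eight of ten or more of the steps of this step's class keep within one point of its median; allow for as much on a next step of the class.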